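For the ring closure `CC(=O)/[CH:8]=[N+:3](\C)[CH2-:7].C/[CH:1]=[CH:4]/C(F)(F)F>>CC(=O)[C@H:8]1[N:3](C)[CH2:7][C@@H:1](C)[C@@H:4]1C(F)(F)F`, what happens to the barrier and to the transition state when the trifluoromethyl group on C4 of the alkene is replaced by a methoxy group, as in `CC(=O)/[CH:8]=[N+:3](\C)[CH2-:7].CO/[CH:4]=[CH:1]/C>>CO[C@H:4]1[C@H:8](C(C)=O)[N:3](C)[CH2:7][C@@H:1]1C`?

In the dipole `CC(=O)/[CH:8]=[N+:3](\C)[CH2-:7]`, C8 carries an acetyl group, C7 is a bare methylene end, and N3 between them carries a methyl group. In the alkene `C/[CH:1]=[CH:4]/C(F)(F)F`, C1 carries a methyl group and C4 carries the trifluoromethyl group. In `CO/[CH:4]=[CH:1]/C`, C4 carries the methoxy group through its oxygen. The varied group thus stands directly on an atom that gains a bond: C8-C4 forms, and C7-C1 forms. The product `CC(=O)[C@@H]1[C@@H](C(F)(F)F)[C@H](C)CN1C` is a five-membered ring holding one nitrogen.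

The forecaster reasoned that the methylene end would keep the dipole the electron-rich partner, and that it would seek an electron-poor alkene. The forecaster reasoned that the trifluoromethyl group would lower the empty orbital of the alkene and would place its large lobe on C1 for C7 to attack. The forecaster thought that the methoxy group would raise the filled orbital of the alkene and would make C1 nucleophilic. The forecaster concluded that C7 and C1 would be forced together as two electron-rich termini, and that the interaction would be weaker. The forecaster expected the trifluoromethyl member to have the lower barrier, and it guessed a figure for the gap.

What follows is electronic energy at ωB97M-V/def2-TZVP on geometries from B3LYP-D3(BJ)/def2-SVP in the gas phase, with each barrier counted from the separated molecules, wherever nothing else is named. The members are compared by their endo transition states, and the exo ones are left out. Endo and exo go by the alkene's methyl group here, and not by its trifluoromethyl or ether group. On the ordering of the two members, the blind forecast that the trifluoromethyl member would have the lower barrier holds: the barrier in electronic energy above the separated molecules at ωB97M-V/def2-TZVP//B3LYP-D3(BJ)/def2-SVP in the gas phase for the methoxy member, 8.8 kcal/mol, is higher than that for the trifluoromethyl member, 2.3 kcal/mol. The size of the gap is the next point: the blind forecast of 4.0 kcal/mol for the gap by which the trifluoromethyl member would lie below the other, both barriers taken in electronic energy above the separated molecules at ωB97M-V/def2-TZVP//B3LYP-D3(BJ)/def2-SVP in the gas phase, came out 2.5 kcal/mol too small. In the calculation, the barrier in electronic energy above the separated molecules at ωB97M-V/def2-TZVP//B3LYP-D3(BJ)/def2-SVP in the gas phase of the trifluoromethyl member lies 6.5 kcal/mol below that of the methoxy member.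

Now the transition states. Bond orders are Wiberg bond orders in the IAO basis, at B3LYP-D3(BJ)/def2-SVP. The bond that closes on the changed carbon is C8-C4: C8-C4 has covered 21% of the way to its product bond order at the transition state of the trifluoromethyl member, and C8-C4 has covered 26% of the way to its product bond order at the transition state of the methoxy member. The other forming bond is C7-C1, at the methyl-bearing carbon: C7-C1 has covered 34% of the way to its product bond order at the transition state of the trifluoromethyl member, and C7-C1 has covered 39% of the way to its product bond order at the transition state of the methoxy member. Over both forming bonds, the mean share of their change in bond order that the two forming bonds have made at the transition state of the trifluoromethyl member, 27%, is smaller than that at the transition state of the methoxy member, 33%. On the position along the path, the transition state is early in both members. For the evenness of the two bonds, the synchronicity at the transition state of the methoxy member, 0.79, and that at the transition state of the trifluoromethyl member, 0.75, are about the same.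

The step ends at the product ring, and there the reaction energy in electronic energy between the separate, relaxed molecules of the two sides at ωB97M-V/def2-TZVP//B3LYP-D3(BJ)/def2-SVP in the gas phase for the trifluoromethyl member, -60.9 kcal/mol, is lower than that for the methoxy member, -58.9 kcal/mol. The method that supplied the geometries completes the comparison of barriers: the barrier in electronic energy above the separated molecules at B3LYP-D3(BJ)/def2-SVP in the gas phase for the trifluoromethyl member, -2.9 kcal/mol, is lower than that for the methoxy member, 4.0 kcal/mol.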